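How high is the barrier of this step, and what exactly does that number mean?

Let us begin with the drawing: `CO[C:7]1=[CH:5][CH:1]=[CH:4]C1.C1COC([CH:8]=[O:3])O1>>CO[C@:7]12C[C@H:4]([CH:1]=[CH:5]1)[C@H:8](C1OCCO1)[O:3]2`. In the five-membered ring on the left, C7 carries a methoxy group and C4 carries a hydrogen. The ring methylene links C4 to C7. In the aldehyde, C8 is double-bonded to O3 and also carries a five-membered ring with two oxygens. Two new bonds form, C4-C8 and C7-O3. C1-C5 rises to a double bond, while C4-C1, C5-C7 and C8-O3 each drop to a single bond. At the transition state the reacting atoms form a ring of six atoms, in the endo arrangement.

The step drawn here, read from left to right, is a hetero-Diels-Alder reaction of a diene with a heterodienophile.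

From these structures one would expect the methoxy group on C7 to push electron density toward C4. The forecaster reasoned that C4 should then attack C8, with the acetal ring making C8 more electrophilic. It expected a strongly asynchronous, charge-separated transition state, and it thought this would ease the addition compared with a plain carbonyl. For the reaction energy, the forecaster argued that the strong carbonyl pi bond and the bicyclic framework would hold back the gain from two new sigma bonds. It expected the two oxygens on C7 in the product to give some of that back, and it judged the step clearly downhill.

To answer in terms of energy, here the level is ωB97M-V/def2-TZVP//B3LYP-D3(BJ)/def2-SVP in the gas phase, energies are told in electronic energy and a barrier is measured from the separated molecules, save where something else is named. For this saddle point the calculation arrives at a barrier that comes to 7.2 kcal/mol in electronic energy above the separated molecules at ωB97M-V/def2-TZVP//B3LYP-D3(BJ)/def2-SVP in the gas phase. The blind forecast of 21.0 kcal/mol for the barrier in electronic energy above the separated molecules at ωB97M-V/def2-TZVP//B3LYP-D3(BJ)/def2-SVP in the gas phase was 13.8 kcal/mol too high.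

Now keep the geometries and change the method. One set of structures, the saddle point and the minima on both sides as optimised at B3LYP-D3(BJ)/def2-SVP, gives a barrier in electronic energy above the separated molecules in the gas phase of 2.7 kcal/mol at B3LYP-D3(BJ)/def2-SVP, 4.3 kcal/mol at M06-2X/6-31G(d), 5.2 kcal/mol at ωB97X-D/def2-SVP and 7.2 kcal/mol at ωB97M-V/def2-TZVP. Set against B3LYP-D3(BJ)/def2-SVP, M06-2X/6-31G(d)//B3LYP-D3(BJ)/def2-SVP raises the barrier, counted from the separated molecules, by 1.6 kcal/mol; both barriers are in electronic energy in the gas phase. In the same way, set against B3LYP-D3(BJ)/def2-SVP, ωB97X-D/def2-SVP//B3LYP-D3(BJ)/def2-SVP raises the barrier, counted from the separated molecules, by 2.5 kcal/mol; both barriers are in electronic energy in the gas phase.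

The medium comes last, and the calculation varies it four ways. Going from the gas phase to a conductor-like polarizable continuum model of acetonitrile at B3LYP-D3(BJ)/def2-SVP, in electronic energy, moves the barrier, counted from the separated molecules, by 0.3 kcal/mol: the two values count as about the same. Next in line, going from the gas phase to the SMD (solvation model based on density) continuum model of acetonitrile at B3LYP-D3(BJ)/def2-SVP, in electronic energy, raises the barrier, counted from the separated molecules, by 1.6 kcal/mol. For the other solvent, going from the gas phase to a conductor-like polarizable continuum model of toluene at B3LYP-D3(BJ)/def2-SVP, in electronic energy, moves the barrier, counted from the separated molecules, by 0.3 kcal/mol: the two values count as about the same. Finally, going from the gas phase to the SMD (solvation model based on density) continuum model of toluene at B3LYP-D3(BJ)/def2-SVP, in electronic energy, raises the barrier, counted from the separated molecules, by 1.5 kcal/mol.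

Where does the step lead? The step has a reaction energy of -11.9 kcal/mol in electronic energy between the minima at the two ends of the path at ωB97M-V/def2-TZVP//B3LYP-D3(BJ)/def2-SVP in the gas phase. It also has a reaction energy of -7.1 kcal/mol in electronic energy between the minima at the two ends of the path at B3LYP-D3(BJ)/def2-SVP in the gas phase. The separate molecules show a reaction energy of -18.8 kcal/mol in electronic energy between the separate, relaxed molecules of the two sides at ωB97M-V/def2-TZVP//B3LYP-D3(BJ)/def2-SVP in the gas phase. The blind forecast of -17.0 kcal/mol for the reaction energy in electronic energy between the separate, relaxed molecules of the two sides at ωB97M-V/def2-TZVP//B3LYP-D3(BJ)/def2-SVP in the gas phase was 1.8 kcal/mol too high, which counts as a hit.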